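`[CH2:6]=[S+:9][O-:8].C[C:7]#[C:2]c1cccc([N+](=O)[O-])c1`

C6-C2 and O8-C7 are the bonds to make, and nothing drawn here has to break outright: `[CH2:6]=[S+:9][O-:8].C[C:7]#[C:2]c1cccc([N+](=O)[O-])c1>>C[C:7]1=[C:2](c2cccc([N+](=O)[O-])c2)[CH2:6][S:9][O:8]1`.

The step drawn here, read from left to right, is a 1,3-dipolar cycloaddition of a sulfine (a thiocarbonyl oxide) to an alkyne.

On the left, the sulfine is a three-atom chain. C6 is a methylene carbon with two hydrogens, joined by a double bond to S9, and S9 is joined by a single bond to O8. S9 carries the formal positive charge and O8 the formal negative one, which makes C6 and O8 the two ends of the chain.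

The other partner is an internal alkyne with two different ends. C7 carries a methyl group. C2 carries a phenyl ring, with a nitro group at the meta position relative to the ring carbon bonded to C2.

On the right there is one molecule, a five-membered ring of C7, C2, C6, S9 and O8. The drawing fixes the orientation of the two partners: the methylene end C6 bonds to the aryl-bearing C2, and O8 bonds to the methyl-bearing C7. C6-C2 is the new carbon-carbon bond and O8-C7 the new carbon-oxygen bond. C6-S9 drops to a single bond, and C6 becomes a ring methylene between C2 and S9. C2-C7 goes from a triple to a double bond, the one double bond of the ring. S9 and O8 carry no formal charge in the ring, and O8 now has C7 as its second neighbour.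

One set of geometries, optimised at B3LYP-D3(BJ)/def2-SVP, serves both levels; a reaction energy is the difference between the separate, relaxed molecules of the two sides; electronic energies in the gas phase are used throughout. For this step the calculation gives a reaction energy of -64.0 kcal/mol at B3LYP-D3(BJ)/def2-SVP and of -45.3 kcal/mol at B3LYP-D3(BJ)/def2-TZVP; the shift is +18.7 kcal/mol. For this class (679 counted steps), the same change of level shifts the reaction energy by +19.0 kcal/mol in the median, by +17.7 kcal/mol to +20.7 kcal/mol in eight of ten; among those counted, this step lies inside that span. With a further step of this class in hand, its reaction energy at B3LYP-D3(BJ)/def2-SVP plus 19.0 kcal/mol stands for the one at B3LYP-D3(BJ)/def2-TZVP, with a margin of 1.7 kcal/mol, that span's farthest reach from its median; it is the shift's spread that the margin measures: how near either level comes to the true value is another matter. For this step the rule yields -64.0 kcal/mol plus 19.0 kcal/mol, that is -45.0 kcal/mol; at B3LYP-D3(BJ)/def2-TZVP the calculation gives -45.3 kcal/mol, a gap of 0.3 kcal/mol, inside the margin.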